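`Br[c:2]1[n:9][n:6][cH:5][n:10][n:4]1.CO[C:3]#[CH:11]>>CO[C:3]1=[CH:11][C@:2]2(Br)[N:9]=[N:6][C@H:5]1[N:10]=[N:4]2`

`OC[c:2]1[n:9][n:6][cH:5][n:10][n:4]1.CO[C:3]#[CH:11]>>CO[C:3]1=[CH:11][C@:2]2(CO)[N:9]=[N:6][C@H:5]1[N:10]=[N:4]2`

The two reactions shown share their class: either one, taken from left to right as drawn, is a Diels-Alder reaction of an azine with an alkyne.

The bromo member and the hydroxymethyl member start from the same alkyne, with a methoxy group on C3 and a hydrogen on C11, and from the same kind of six-membered ring: carbons at C2 and C5, with nitrogens N9 and N6 on one path between them, N4 and N10 on the other, and a hydrogen on C5. These two separate molecules stand on the left-hand side of each reaction; one bicyclic molecule stands on the right-hand side. That molecule has two bonds that the left-hand side lacks: C2-C11 forms and C5-C3 forms. No link between two atoms is lost. The ring bonds C2-N4, C2-N9, N6-C5 and N10-C5 drop to single bonds, N4-N10 and N9-N6 rise to double bonds, and C11-C3 drops from a triple to a double bond. C2 and C5 are now joined by three bridges of two atoms each. The one changed group is on C2: a bromine atom in the bromo member, and a hydroxymethyl group, bonded through its carbon, in the hydroxymethyl member. On both sides it stands directly on C2, the atom at one end of the new C2-C11 bond and of the ring bonds C2-N4 and C2-N9.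

The reaction energies compared are electronic ones, from the single level B3LYP-D3(BJ)/def2-SVP; which member has the lower, that is the more negative, reaction energy is said only for differences above 1.0 kcal/mol; for both members the reaction energy is taken between the separate, relaxed molecules of the two sides, right-hand side less left-hand side; the four numbers rest on the structures optimised in the gas phase. In the gas phase the reaction energy of the bromo member is -48.3 kcal/mol and that of the hydroxymethyl member -49.5 kcal/mol; the two differ by 1.2 kcal/mol, with the hydroxymethyl member the lower. The bromo member has a reaction energy of -46.4 kcal/mol in a conductor-like polarizable continuum model of toluene, the hydroxymethyl member one of -47.6 kcal/mol; the two differ by 1.2 kcal/mol, with the hydroxymethyl member the lower. Run the hydroxymethyl member's reaction forwards and the bromo member's backwards, on paper: the energy of that exchange is the hydroxymethyl member's reaction energy less the bromo member's. The shifts from the gas phase to the conductor-like model of toluene are +1.9 kcal/mol (the bromo member) and +1.9 kcal/mol (the hydroxymethyl member): the difference stays at -1.2 kcal/mol, the same to the tenth. Within the class (100 counted pairs from 84 reactions), 0.2 kcal/mol is the median size of a difference's change, 1.9 kcal/mol that of a reaction energy's shift; in eight pairs out of ten the change is 0.4 kcal/mol or less; of 82 pairs with a lower member in the gas phase, that member is still the lower in the conductor-like model of toluene in 78, the other one in none, and the call is too close in 4; the pairs counted for the class include this pair. In the case of one more pair from this class, the difference in the gas phase serves as the estimate in the conductor-like model of toluene, to within 0.4 kcal/mol eight times out of ten; of the 82 ranked pairs the ranking survives in 78; single reaction energies are shifted at least twice as much, 1.9 kcal/mol against 0.2 kcal/mol in the median; the accuracy of the continuum model is not what these counts test. In this pair the difference is the same to the tenth at both settings, within the rule's 0.4 kcal/mol; the ranking is the same both times: the hydroxymethyl member lies lower in the gas phase and in the conductor-like model of toluene.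

How often such an estimate holds was counted on some computed cases of the class; for further cases it may hold less often.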